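How close can someone get to the barrier and the transition state of this step with only the drawn structures to go on?

Let us take it slowly and begin with what the forecaster could see, and what not. The forecaster could see the structures, the bonds that change, the level and the medium, and it could see no number of the calculation. Here is the step as it was drawn: `C[N+:4](=[CH2:3])[N-:1]C(=O)C(F)(F)F.Clc1cccc([C:8]#[CH:5])c1>>C[N:4]1[CH2:3][C:8](c2cccc(Cl)c2)=[CH:5][N:1]1C(=O)C(F)(F)F`.

The step drawn here, read from left to right, is a 1,3-dipolar cycloaddition of an azomethine imine to an alkyne.

Partner A is `[CH2:3]=[N+:4](C)[N-:1]C(=O)C(F)(F)F`, which bears N1, C3 and N4, and partner B is `[CH:5]#[C:8]c1cccc(Cl)c1`, which bears C5 and C8.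

Read partner A along its chain. N4 carries a methyl group and a double bond to the methylene carbon C3, and it is also bonded to N1. N1 carries the formal negative charge and a trifluoroacetyl group. In partner B, C5 is the terminal carbon of the triple bond, and C8 carries the aryl ring with its chlorine in the meta position. Two bonds form, C3-C8 and N1-C5. C3-N4 drops to a single bond, and the triple bond C8-C5 becomes a double bond. The product is a five-membered ring.

Now the reasoning from those structures. The forecaster reasoned that the trifluoroacetyl group would pull electron density out of N1 and make it a poorer nucleophile. It reasoned that the same group would turn C3 into a good electrophile. It thought that C8 could stabilise developing partial charge through the aryl ring. The forecaster concluded that C3-C8 would be further along than N1-C5 and would be the shorter of the two at the saddle point. The forecaster reasoned that the barrier would be the price of bending the alkyne and of losing delocalisation in the dipole. It guessed one figure for that barrier and one length for each forming bond. The forecaster pictured both forming bonds as still long, and it concluded that the transition state would be central.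

Now let us turn to the calculation, beginning with the saddle point itself, which has a single imaginary frequency of 347i cm-1. The path runs in one stage.

The optimised structure has C3-C8 at 2.26 Å at the transition state. The forecast of 2.22 Å for C3-C8 turned out 0.04 Å too short, which counts as a hit.

Turning to the nitrogen, the same structure has N1-C5 at 2.19 Å. The forecast of 2.42 Å for N1-C5 turned out 0.23 Å too long. The guess that C3-C8 would be the shorter of the two forming bonds does not hold.

For scale, the ring closes with C3-C8 at 1.52 Å at the product end of the path and N1-C5 at 1.40 Å.

Next comes the height of the climb. What follows is electronic energy at ωB97M-V/def2-TZVP on geometries from B3LYP-D3(BJ)/def2-SVP in the gas phase, with each barrier counted from the separated molecules, wherever nothing else is named.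

Each partner has to distort into its transition-state shape, and the two distorted partners then interact. The 13.7 kcal/mol of electronic energy to distort partner A, the 9.0 kcal/mol of electronic energy to distort partner B and the electronic interaction energy of -15.5 kcal/mol between them add up to the barrier of 7.2 kcal/mol in electronic energy above the separated molecules at B3LYP-D3(BJ)/def2-SVP in the gas phase.

Now compare the levels of theory. On the geometries optimised at B3LYP-D3(BJ)/def2-SVP, the saddle point's and those of the minima on both sides, the barrier in electronic energy above the separated molecules in the gas phase comes to 7.2 kcal/mol at B3LYP-D3(BJ)/def2-SVP, 11.5 kcal/mol at B3LYP-D3(BJ)/def2-TZVP, 10.0 kcal/mol at M06-2X/6-31G(d), 12.5 kcal/mol at ωB97X-D/6-311+G(d,p) and 12.7 kcal/mol at ωB97M-V/def2-TZVP. The blind forecast of 18.0 kcal/mol for the barrier in electronic energy above the separated molecules at ωB97M-V/def2-TZVP//B3LYP-D3(BJ)/def2-SVP in the gas phase turned out 5.3 kcal/mol too high.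

Past the saddle point, the step ends with a -58.8 kcal/mol reaction energy at ωB97M-V/def2-TZVP//B3LYP-D3(BJ)/def2-SVP in the gas phase, in electronic energy, between the separate, relaxed molecules of the two sides.

That leaves the electrons and the look of the transition state. The bond orders are of Wiberg's kind, in the IAO basis and the charges are IAO charges, at B3LYP-D3(BJ)/def2-SVP.

Which pair of frontier orbitals lies closer in energy? The gap from the HOMO of partner B to the LUMO of partner A at B3LYP-D3(BJ)/def2-SVP, 4.4 eV, is smaller than the gap from the HOMO of partner A to the LUMO of partner B at B3LYP-D3(BJ)/def2-SVP, 5.4 eV.

In the charges, partner B has taken up 0.04 e of charge at the transition state.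

And how far have the bonds come? The two forming bonds carry C3-C8 with a bond order of 0.29 at the transition state and N1-C5 with a bond order of 0.30. On average the two forming bonds stand at 28% of their change in bond order, and at the transition state, C3-C8 and N1-C5 are about equally far along. The calculation adds a synchronicity of 0.97 at the transition state. The blind forecast that the transition state would be central does not hold: the transition state is early.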